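Let us take this slowly and begin with the fork. Two paths set out from the same pair of molecules, `C/[N:3]=[N+:4](\C)[N-:8]C` and `C[CH:2]=[CH2:6]`, and on the board they share one bond-making scheme, `C/[N:3]=[N+:4](\C)[N-:8]C.C[CH:2]=[CH2:6]>>C[N:3]1[N:4](C)[N:8](C)[C@@H:2](C)[CH2:6]1`.

We read the nitrogen chain from end to end. It holds three nitrogens, and each carries a methyl group. N3 is double-bonded to N4, N4 has a formal positive charge and N8 has a formal negative charge. In propene, C2 carries the methyl group and C6 is the methylene end.

Now we write out what has to happen. N3-C6 forms. N8-C2 forms. N3-N4 drops to a single bond, and C6-C2 drops to a single bond as well. A ring of five atoms closes, with the three nitrogens in a row and the two carbons completing it.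

Both paths make these same two new bonds, and what differs is the name of the path. Path 1 runs through an endo transition state and ends in `C[C@H:2]1[CH2:6][N:3](C)[N:4](C)[N:8]1C`. Path 2 runs through an exo transition state and ends in `C[C@@H:2]1[CH2:6][N:3](C)[N:4](C)[N:8]1C`. Comparing the two drawings, we find that they are mirror images, but the configuration drawn at C2 is arbitrary: each path gives both enantiomers.

That leaves several questions on the board. How far has each new bond come at each transition state? Where along its path does each transition state stand? How high is each barrier, and can we separate the two paths?

We begin with the bonds, and first we fix our terms: bond orders are Wiberg bond orders in the IAO basis and charges are IAO charges, at B3LYP-D3(BJ)/def2-SVP. Take path 1 to its transition state. Which of the two new bonds has come further? Here N3-C6 and N8-C2 are about equally far along at the transition state of path 1. We put the same question to path 2, and the calculation finds that at the transition state of path 2, N3-C6 and N8-C2 are about equally far along. And the position of these saddle points along the way? In the optimised structures, the transition state is central in both paths.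

Now we turn to energies, and we agree on the convention: energies are given in electronic energy at ωB97M-V/def2-TZVP//B3LYP-D3(BJ)/def2-SVP in the gas phase, unless something else is named, and a barrier is counted from the separated molecules. How high are the two barriers? Computed side by side, the barrier in electronic energy above the separated molecules at ωB97M-V/def2-TZVP//B3LYP-D3(BJ)/def2-SVP in the gas phase on path 1, 20.6 kcal/mol, and that on path 2, 21.1 kcal/mol, are about the same. What is the gap between them? Here the barrier in electronic energy above the separated molecules at ωB97M-V/def2-TZVP//B3LYP-D3(BJ)/def2-SVP in the gas phase of path 2 and that of path 1 lie 0.5 kcal/mol apart, which counts as about the same. Can we name one path from that gap? With these two barriers on the board, path 1 and path 2 lie too close to name a winner.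

What about the transition states themselves, set next to each other, endo beside exo? The two paths are about the same in the share of its change in bond order that N3-C6 has made, the share of its change in bond order that N8-C2 has made, the charge on N3, the charge on N8, the charge on C6 and the charge on C2, all at the transition state.

Beyond each saddle point lies a closed ring. What energy does each path come to there? For the two ring products, the reaction energy in electronic energy between the separate, relaxed molecules of the two sides at ωB97M-V/def2-TZVP//B3LYP-D3(BJ)/def2-SVP in the gas phase on path 1, -32.5 kcal/mol, and that on path 2, -32.5 kcal/mol, are about the same.

We finish by reading the barriers a second time: the barrier in electronic energy above the separated molecules at B3LYP-D3(BJ)/def2-SVP in the gas phase on path 1, 15.9 kcal/mol, and that on path 2, 16.5 kcal/mol, are about the same.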